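Allyl member: `C=CC[N:1]=[N+:9]=[N-:2].Fc1cccc([C:4]#[CH:3])c1>>C=CC[n:1]1[n:9][n:2][cH:3][c:4]1-c1cccc(F)c1`

Methyl member: `C[N:1]=[N+:9]=[N-:2].Fc1cccc([C:4]#[CH:3])c1>>C[n:1]1[n:9][n:2][cH:3][c:4]1-c1cccc(F)c1`

One class holds both reactions shown: taken from left to right as drawn, either one is a 1,3-dipolar cycloaddition of an azide to an alkyne.

The single change between the two structures is the group on N1: allyl, joined through its methylene end, in the allyl member, and methyl in the methyl member. The rest of the drawing is the same for both reactions. The left-hand side is two separate molecules, an organic azide and a terminal alkyne. The azide is the chain N1, N9, N2, drawn with double bonds N1-N9 and N9-N2, a formal plus on N9 and a formal minus on N2. The alkyne has the triple bond C4-C3, with hydrogen on C3 and a fluorophenyl ring on C4, the fluorine meta to the alkyne. The right-hand side is one molecule, a five-membered triazole ring running N1, N9, N2, C3, C4.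

The right-hand side has two bonds that the left-hand side lacks: N1-C4 and N2-C3. Gone are the triple bond C4-C3 and both formal charges. Every pair of atoms bonded on the left is still bonded on the right, so nothing is cut.

The changed group stands directly on N1, an atom whose bonds change. On the left N1 is an end of the azide chain; on the right it is a ring nitrogen. C4 is its ring neighbour there, so the changed group and the fluorophenyl ring sit on adjacent ring atoms.

The four numbers rest on the structures optimised at B3LYP-D3(BJ)/def2-SVP; lower means further towards the negative; at 1.0 kcal/mol or less apart, two reaction energies are too close to call; neither the kind of energy nor the medium changes: each number is an electronic reaction energy in the gas phase; one definition serves both members: right-hand side less left-hand side, taken between the separate, relaxed molecules of the two sides.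

The allyl member has a reaction energy of -66.9 kcal/mol at B3LYP/def2-SVP, the methyl member one of -67.6 kcal/mol; with a difference of 0.7 kcal/mol no lower member is named.

For the reaction energy at B3LYP-D3(BJ)/def2-SVP the calculation returns -75.3 kcal/mol for the allyl member and -74.2 kcal/mol for the methyl member; the difference comes to 1.1 kcal/mol, and the lower value belongs to the allyl member.

On paper, the methyl member's reaction forwards and the allyl member's backwards add up to an exchange, whose energy is the methyl member's reaction energy less the allyl member's.

On going from B3LYP/def2-SVP to B3LYP-D3(BJ)/def2-SVP the reaction energy of the allyl member shifts by -8.4 kcal/mol, the one of the methyl member by -6.6 kcal/mol; that takes the difference from -0.7 kcal/mol to +1.1 kcal/mol: a change of 1.8 kcal/mol.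

From 327 reactions of this class 420 pairs were formed and counted: a pair's difference changes by a median of 0.5 kcal/mol, against 6.4 kcal/mol for a reaction energy alone, both as sizes; in eight pairs out of ten the change is 1.0 kcal/mol or less; ranking is possible at B3LYP/def2-SVP for 267 pairs: at B3LYP-D3(BJ)/def2-SVP the ranking comes out the same in 229, opposite in 3, too close to call in 35; this pair was itself counted.

For one more pair from the class, the difference at B3LYP/def2-SVP serves as the estimate at B3LYP-D3(BJ)/def2-SVP, to within 1.0 kcal/mol eight times out of ten; the lower member stays the lower in 229 of 267 pairs that can be ranked; for a single reaction energy the median shift is 6.4 kcal/mol, two times the difference's 0.5 kcal/mol or more; whether either level is right in itself, these counts do not say.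

Held against that rule, this pair's difference changes by 1.8 kcal/mol, outside the rule's 1.0 kcal/mol; and a ranking is possible at B3LYP-D3(BJ)/def2-SVP (the allyl member lower) but not at B3LYP/def2-SVP.

How often such an estimate holds was counted on some computed cases of the class; for further cases it may hold less often.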